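The bonds to make and break can be read off `[CH:5]#[CH:3].COC(=O)c1ccc([S:2][OH:8])cc1>>COC(=O)c1ccc([S@:2]([CH:3]=[CH2:5])=[O:8])cc1`: C5-H8 and C3-S2 form, and O8-H8 breaks. As drawn, from left to right, this step is a syn addition of a sulfenic acid to an alkyne over five centres, giving the vinyl sulfoxide. Partner A is `[CH:5]#[CH:3]`, which bears C3 and C5, and partner B is `COC(=O)c1ccc([S:2][OH:8])cc1`, which bears H8, S2 and O8.

I look next at what hangs on the reacting atoms. S2 sits on a benzene ring, and the ester group stands on the ring carbon opposite. C3 and C5 each carry one hydrogen of their own. H8 travels from O8 over to C5, while O8 stays on S2. C5-C3 is drawn triple on the left and double on the right, and S2-O8 goes from single to double. Several things stay open. Does the hydrogen move as a separate event from the attack of sulfur on carbon? How far has each bond come at the saddle point? Which partner gives up electrons, and what does it cost to bend each one into shape? How high is the climb, and where does the step end?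

The optimised structure has C5-H8 at 1.44 Å and C3-S2 at 2.37 Å and O8-H8 at 1.17 Å at the transition state. For comparison, the ends of the path have O8-H8 at 0.98 Å at the reactant end of the path, C5-H8 at 1.10 Å at the product end of the path and C3-S2 at 1.82 Å. To judge how far each bond has come, by bond order is meant the Wiberg bond order in the IAO basis, by charge the IAO charge, at B3LYP-D3(BJ)/def2-SVP. Bond by bond, C5-H8 stands at 38% of its change in bond order at the transition state, C3-S2 stands at 44% of its change in bond order and O8-H8 stands at 39% of its change in bond order. O8-H8 and C5-H8 are about equally far along at the transition state. This is a central transition state, and along the path the bonds change in one stage. The saddle point has a single imaginary frequency of 1004i cm-1. What moves in that mode? Of the stretching of the three forming and breaking bonds in the imaginary mode, C5-H8 makes up 53%; of the stretching of the three forming and breaking bonds in the imaginary mode, O8-H8 makes up 46%; of the stretching of the three forming and breaking bonds in the imaginary mode, C3-S2 makes up 1%.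

Now the electrons. Partner B has given up 0.14 e of charge at the transition state, and partner A has taken up 0.14 e of charge at the transition state. Looking inside partner A, the calculation sets a charge of -0.20 e on C5 at the reactant end of the path against a charge of -0.32 e on C5 at the transition state. On the sulfur of partner B, the same comparison is a charge of 0.42 e on S2 at the reactant end of the path against a charge of 0.67 e on S2 at the transition state.

Now the price of the step. Unless the sentence names something else, read every energy as electronic energy at ωB97X-D/def2-TZVP on geometries from B3LYP-D3(BJ)/def2-SVP in the gas phase and every barrier as measured from the complex of the two partners. The calculation gives a 19.0 kcal/mol barrier in electronic energy above the complex of the two partners at ωB97X-D/def2-TZVP//B3LYP-D3(BJ)/def2-SVP in the gas phase. Bending the partners into shape has its own bill: the electronic distortion energy of partner A at B3LYP-D3(BJ)/def2-SVP in the gas phase, 17.1 kcal/mol, is smaller than that of partner B, 19.4 kcal/mol. Against that bill stands an electronic interaction energy of -28.0 kcal/mol between the two distorted partners at the transition state at B3LYP-D3(BJ)/def2-SVP in the gas phase. The path closes with a -26.1 kcal/mol reaction energy in electronic energy between the minima at the two ends of the path at ωB97X-D/def2-TZVP//B3LYP-D3(BJ)/def2-SVP in the gas phase.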